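`COc1ccc(/[CH:4]=[CH:5]/[O:1][CH2:3][C:6]#[CH:9])cc1>>COc1ccc([C@H:4]([CH:9]=[C:6]=[CH2:3])[CH:5]=[O:1])cc1`

`CC(C)(C)/[CH:4]=[CH:5]/[O:1][CH2:3][C:6]#[CH:9]>>CC(C)(C)[C@H:4]([CH:9]=[C:6]=[CH2:3])[CH:5]=[O:1]`

The two reactions drawn here belong to one class: read from left to right, each is a propargyl Claisen-type [3,3]-sigmatropic rearrangement to an allene.

The single change between the two structures is the group on C4, the alkene carbon that gains a bond in the rearrangement: the 4-methoxyphenyl member carries a 4-methoxyphenyl ring there, the tert-butyl member a tert-butyl group. Everything else in the two reactants is the same. Each is an ether whose oxygen, O1, links two carbon fragments. On one side O1 is bonded to C5, and C5 is double-bonded to C4. On the other side O1 is bonded to the methylene carbon C3, which carries the alkyne C6-C9 with its terminal hydrogen on C9. The reacting atoms run as a chain from C4 through C5, O1, C3 and C6 to C9. In both reactions the new bond C4-C9 forms between the ends of that chain, and O1-C3 breaks in the same step. C5-O1 rises to a double bond, C4-C5 drops to a single bond, C3-C6 rises to a double bond, and C6-C9 goes from triple to double. Each product is an aldehyde with C5 as the carbonyl carbon and O1 as its oxygen. C4 is now bonded to C5, C9, a hydrogen and the varied group. C9, C6 and C3 make up the allene, with C3 as its methylene end.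

No lower barrier is named where the two lie within 1.0 kcal/mol; the two barriers have the same kind of zero: the reactant at its lowest located minimum; the kind of energy and the medium stay the same throughout: electronic energy, in the gas phase; the geometries come from B3LYP-D3(BJ)/def2-SVP for both levels.

At B3LYP/def2-SVP the barrier is 29.6 kcal/mol for the 4-methoxyphenyl member and 31.7 kcal/mol for the tert-butyl member: the two lie 2.1 kcal/mol apart, and the 4-methoxyphenyl member has the lower barrier.

The 4-methoxyphenyl member's barrier stands at 26.2 kcal/mol and the tert-butyl member's at 28.0 kcal/mol at B3LYP-D3(BJ)/def2-SVP: the 4-methoxyphenyl member has the lower barrier, by 1.8 kcal/mol.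

The 4-methoxyphenyl member's barrier moves by -3.4 kcal/mol from B3LYP/def2-SVP to B3LYP-D3(BJ)/def2-SVP, the tert-butyl member's by -3.7 kcal/mol; the gap between the two, counted as the tert-butyl member's barrier less the 4-methoxyphenyl member's, changes from +2.1 kcal/mol to +1.8 kcal/mol, by 0.3 kcal/mol.

Over 79 counted pairs, made of 54 reactions of this class, the sizes of the moves have these medians: 2.8 kcal/mol for a barrier, 0.6 kcal/mol for a gap; for eight of ten gaps the move is 0.9 kcal/mol or less; the order that is called at B3LYP/def2-SVP, in 65 pairs, stands at B3LYP-D3(BJ)/def2-SVP in 59, is turned round in none and is too close to call in 6; the count takes in this pair too.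

Turning to a further pair of the class, what the gap is at B3LYP/def2-SVP serves as the estimate at B3LYP-D3(BJ)/def2-SVP, and eight of ten stay within 0.9 kcal/mol of that; a barrier by itself moves by 2.8 kcal/mol in the median, at least twice as far as a gap (0.6 kcal/mol); how true either level is lies outside these numbers.

The gap of this pair moves by 0.3 kcal/mol, which lies within the 0.9 kcal/mol that covers eight cases of ten; the order of the two holds, with the 4-methoxyphenyl member the lower at B3LYP/def2-SVP as at B3LYP-D3(BJ)/def2-SVP.

How often such an estimate holds was counted on some computed cases of the class; for further cases it may hold less often.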